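Notes to self on the fragmentation of `C/C=C\C1OC1(C)N`, labelled `C/[CH:7]=[CH:3]\[CH:9]1[O:6][C:2]1(C)N`. Start with what sits where. The three-membered ring is an epoxide made of C2, O6 and C9. C2 carries a methyl group and an amino group. C9 carries a hydrogen and the propenyl chain: C9 is bonded to C3, C3 is double-bonded to C7, and C7 bears the terminal methyl group. The products are the amide `CC(N)=O` and the methylcyclopropene `CC1C=C1`.

Bookkeeping from the drawings. C9 has to leave the epoxide altogether: C2-C9 breaks and C9-O6 breaks. C2-O6 rises to a double bond, which gives the carbonyl of the amide. On the hydrocarbon side C9-C7 forms, so a new three-membered ring of C9, C3 and C7 closes. Inside that ring C3-C7 drops to a single bond and C9-C3 rises to a double bond.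

What would one expect from the structures alone? The forecaster reasoned that the lone pair of the amino group could feed into C2 as the carbon-carbon ring bond stretches, so that this bond should be the one to give way ahead of the carbon-oxygen bond. It reasoned that the oxygen would release C9 only once it is being pulled toward double bonding with C2. The forecaster pictured C9 as passing through a carbene-like region next to the alkene, and it expected closure onto C7 to come as a recovery phase with no barrier of its own. The forecaster argued that expelling a carbonyl from an epoxide should cost a lot of energy, so the single transition state was expected to be late. The path should then show a fragmentation stage and a cyclization stage. The barrier was expected to be high, with the amino and vinyl groups thought to take something off it.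

Now the calculation. Conventions, once: energies are given in electronic energy at B3LYP-D3(BJ)/def2-SVP in the gas phase, unless something else is named, and a barrier is counted from the minimum at the reactant end of the path; by bond order is meant the Wiberg bond order in the IAO basis, by charge the IAO charge.

The place to look is near the top of the climb, at all three bonds around C9: 25% into the stretch of the path in which the bonds change, the electronic energy at B3LYP-D3(BJ)/def2-SVP in the gas phase stands at 87.8 kcal/mol above the minimum at the reactant end of the path; C9-C7 is 1.78 Å long (bond order 0.47), C2-C9 is 1.74 Å long (0.54), C9-O6 is 1.41 Å long (0.91). The top itself comes out as a barrier of 88.1 kcal/mol in electronic energy above the minimum at the reactant end of the path at B3LYP-D3(BJ)/def2-SVP in the gas phase. A single-point check on the same geometry gives a barrier of 90.3 kcal/mol in electronic energy above the minimum at the reactant end of the path at ωB97M-V/def2-TZVP//B3LYP-D3(BJ)/def2-SVP in the gas phase. On the height: the blind forecast of 48.0 kcal/mol for the barrier in electronic energy above the minimum at the reactant end of the path at B3LYP-D3(BJ)/def2-SVP in the gas phase lies 40.1 kcal/mol under the calculated value.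

Where is the saddle point along the bond changes? The transition state lies at 28% of the stretch of the path in which the bonds change. The blind forecast that the transition state would be late does not hold: judged by how far the bond changes have come, the transition state is early.

Next thing to watch is the oxygen. What do the bonds of C9 look like well past the top? In the computed path, 76% into the stretch of the path in which the bonds change, the electronic energy at B3LYP-D3(BJ)/def2-SVP in the gas phase stands at 66.4 kcal/mol above the minimum at the reactant end of the path; C9-C7 is 1.51 Å long (bond order 0.92), C2-C9 is 2.30 Å long (0.03), C9-O6 is 1.70 Å long (0.45).

For the sequence I keep the midpoints of the two ring bonds side by side: C2-C9 reaches half of its change at 29% of the stretch of the path in which the bonds change, and C9-O6 reaches half of its change at 75% of that stretch. The new ring bond can be placed against the oxygen as well: along the path C9-C7 changes before C9-O6. The forecast that closure onto C7 would follow the fragmentation as a recovery phase does not hold. Regarding the two epoxide bonds, the blind forecast that C2-C9 would change before C9-O6 along the path holds: along the path C2-C9 changes before C9-O6.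

Last question, how many stages does the path have? The forecast that the path would run in two stages does not hold: the path runs in one stage.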